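Look at what sits on the reacting atoms in `C[CH2:7][C:1](N)(N)[NH:5][NH:9]N>>N/[N:9]=[NH+:5]/[C-:1](N)N.C[CH3:7]`: C1 carries two amino groups and an ethyl group, whose methylene carbon is C7, and its fourth bond runs to N5, the start of a chain of three nitrogens. The steps classed with this one are steps that start from one molecule, taken from a public data set and computed anew; they share one pattern of bonds with it: a carbon-hydrogen bond forms, a carbon-carbon bond breaks, a hydrogen-nitrogen bond breaks and a nitrogen-nitrogen single bond becomes a double bond. The class takes in which changing bonds share an atom and leaves out all else in a structure; in size the members go up to 10 non-hydrogen atoms. Now take this step from the left of the arrow. N5 bears one hydrogen; N9 bears H9 and an amino group, which closes the chain. C7 bears two hydrogens and the methyl carbon of the ethyl group, and C1 bears no hydrogen. The reactant is one neutral molecule, with no formal charge on any atom. Which bonds must break? C1-C7 breaks, and N9-H9 breaks. Which bond forms? C7-H9 forms, a new bond from the methylene carbon to the hydrogen that stood on N9. How many molecules stand to the right of the arrow? Two. One is ethane, which holds C7 and H9. The other holds C1 and the nitrogen chain, and what is new in it is a double bond between N5 and N9, a formal positive charge on N5, and a formal negative charge on C1, which now bears three nitrogens alone. The two barriers told here count from the minimum at the reactant end of the path; in this class one molecule passes through the saddle point; all at B3LYP-D3(BJ)/def2-SVP, geometries and harmonic frequencies too, as an ideal gas at 298.15 K and 1 atm. The Gibbs free energy of activation is the electronic barrier plus the changes in zero-point energy and thermal enthalpy, plus the entropy term, which is minus the temperature times the change in entropy. This step's barrier goes from 49.5 kcal/mol in electronic energy to 44.4 kcal/mol in free energy: by -5.1 kcal/mol. Taken alone the entropy term amounts to -0.6 kcal/mol; with one molecule, translation is kept and rotation nearly so, and what changes is vibration. The class is counted over 51 steps: their median correction is -5.5 kcal/mol, and four in five of them fall between -6.5 kcal/mol and -4.6 kcal/mol; the step told here lies inside that range. With 5.5 kcal/mol taken off, the electronic barrier met the barrier in free energy within 1.0 kcal/mol in at least four of five counted steps; the same serves for a further step of the class. Here: 44.0 kcal/mol with the median correction, 44.4 kcal/mol by the calculation: 0.4 kcal/mol apart, inside the margin.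

How often such an estimate holds was counted on some computed cases of the class; for further cases it may hold less often.

With the geometries unchanged, a better level, ωB97M-V/def2-TZVP, gives this step an electronic barrier of 58.0 kcal/mol.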